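Which bonds have to be made and which broken in `O=C[O:3][CH:8]1C[CH2:7]1>>O=C[O+:3]=[C-:8]C[CH3:7]`? C7-H8 has to form, C8-H8 and C8-C7 have to break, and O3-C8 rises to a double bond. By its class are meant the steps of two public data sets, computed anew, that share its pattern of bonds formed, broken and changed in order between the same elements. Now look at the reactant, `O=C[O:3][CH:8]1C[CH2:7]1`. What is it? It is cyclopropyl formate: a formate ester whose single-bonded oxygen is attached to a three-membered carbon ring. So what sits at the reacting atoms? C8 is the ring carbon that carries O3 and H8, and its two ring neighbours are C7 and a methylene carbon with no label. C7 is a ring methylene carbon. O3 links C8 to the formyl group, whose carbon and carbonyl oxygen bear no labels. Where does the hydrogen go? You take H8 off C8 and place it on C7. And the third ring carbon? It stays bonded to both C8 and C7, and none of its bonds is on the list of changes. At the saddle point, C8, H8 and C7 form a ring of three atoms, and O3-C8, a bond that changes, lies outside it. What is new in the product, `[CH3:7]C[C-:8]=[O+:3]C=O`? You now have an open chain in place of the ring. C7 has become a methyl end, and C8 bears O3 and the unlabelled methylene carbon and nothing else. As drawn, O3 carries a formal plus charge and C8 a formal minus charge.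
Both barriers are electronic energies in the gas phase, counted from the minimum at the reactant end of the path, on geometries from B3LYP-D3(BJ)/def2-SVP. From M06-2X/def2-TZVP to ωB97M-V/def2-TZVP this step's barrier goes from 64.8 kcal/mol to 62.7 kcal/mol: by -2.1 kcal/mol. Of its class 223 steps are computed alike: for them that move has a median of -0.8 kcal/mol, and eight of ten lie between -2.2 kcal/mol and -0.2 kcal/mol: this step lies inside that span. The barrier at M06-2X/def2-TZVP with the class's median added came within 1.4 kcal/mol of the barrier at ωB97M-V/def2-TZVP in eight of ten or more of these steps: allow for as much on a next step of the class. For this step too the sum came within the allowance: 64.0 kcal/mol, 1.3 kcal/mol from its barrier at ωB97M-V/def2-TZVP; taken as it is, the barrier at M06-2X/def2-TZVP misses that at ωB97M-V/def2-TZVP by 2.1 kcal/mol; this step is one of the 223 steps counted.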